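Which bonds have to be made and broken, by their atom labels, can be read from the reaction as drawn: `Cl[c:1]1o[cH:5][cH:8][cH:2]1.C1CC1[CH:6]=[O:4]>>Cl[C@:1]12O[C@H:5]([CH:8]=[CH:2]1)[C@@H:6](C1CC1)[O:4]2`. As drawn, from left to right, this step is a hetero-Diels-Alder reaction of a diene with a heterodienophile. The new bonds on the product side are C5-C6 and C1-O4. The drawing shows no pair of atoms losing its link outright; what is gone are three double bonds. C2-C1 drops to a single bond, C5-C8 drops to a single bond and C6-O4 drops to a single bond, while C8-C2 rises to a double bond. The chlorine-bearing reactant is a furan, a five-membered ring of four carbons and one oxygen: the ring oxygen links C1 to C5, chlorine sits on C1, and C2, C8 and C5 each carry a hydrogen. The other reactant is an aldehyde, in which C6 carries a hydrogen and a cyclopropyl group and is double-bonded to O4. The product is a single bicyclic molecule. Its C1 carries the chlorine, the ring oxygen, O4 and C2. Its C5 carries a hydrogen, the ring oxygen, C8 and C6. Its C6 carries a hydrogen, the cyclopropyl group, O4 and C5. The new ring of six atoms runs through C1, C2, C8, C5, C6 and O4, and the ring oxygen bridges C1 and C5. Electronic energies in the gas phase are used throughout; only the level of the energy changes: the geometries are those of B3LYP-D3(BJ)/def2-SVP; reaction energies are differences between the separate, relaxed molecules of the two sides. At B3LYP-D3(BJ)/def2-SVP this step's reaction energy is 6.3 kcal/mol; at B3LYP-D3(BJ)/def2-TZVP it is 11.4 kcal/mol: the reaction energy shifts by +5.1 kcal/mol. In this class, with 648 steps counted, the shift has a median of +6.6 kcal/mol, eight of ten from +4.2 kcal/mol to +7.8 kcal/mol; this step, one of those counted, lies inside that span. As to a further step of the class, add 6.6 kcal/mol to the value at B3LYP-D3(BJ)/def2-SVP, and the result estimates its reaction energy at B3LYP-D3(BJ)/def2-TZVP, allowing 2.4 kcal/mol (how far the span above reaches from its median); such a margin covers the move from one level to the other and says nothing of the error left at the second. This step by the rule: 6.3 kcal/mol plus 6.6 kcal/mol comes to 12.9 kcal/mol, where B3LYP-D3(BJ)/def2-TZVP gives 11.4 kcal/mol, a gap of 1.5 kcal/mol, inside the margin. With the geometries unchanged, a better level, ωB97M-V/def2-TZVP, gives this step a reaction energy of +1.6 kcal/mol.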